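The question: in the reaction `CC/[N:2]=[N+:6](\C)[N-:7]C(C)=O.C[CH:1]=[CH2:4]>>CC[N:2]1[N:6](C)[N:7](C(C)=O)[C@@H:1](C)[CH2:4]1`, which bonds change between which atoms, what sits at those atoms, and how high is the barrier of the step?

The first molecule, `CC/[N:2]=[N+:6](\C)[N-:7]C(C)=O`, is a chain of three nitrogens: N2 bears an ethyl group, N6 bears a methyl group and the positive formal charge, and N7 bears an acetyl group and the negative formal charge. The second molecule, `[CH2:4]=[CH:1]C`, has a methyl group on C1, and C4 is a methylene end.

The step drawn here, read from left to right, is a 1,3-dipolar cycloaddition of an azimine to an alkene.

The two new bonds are N2-C4, from the ethyl-bearing end of the chain to the methylene end, and N7-C1, from the acetyl-bearing end to the carbon with the methyl group. N2-N6 drops to a single bond, and C4-C1 drops to a single bond. The drawn product is a saturated ring of five atoms, three nitrogens and two carbons, with no formal charge on any atom. C1 is a stereocentre in the drawn product. The transition state is exo, with the methyl group of the alkene as the reference group.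

The barriers told here are electronic energies, all at B3LYP-D3(BJ)/def2-SVP; each barrier stands above the separated molecules; the geometries are those optimised in the gas phase, and a solvent model enters by single-point energies on them. From the gas phase to a conductor-like polarizable continuum model of acetonitrile this step's barrier goes from 6.8 kcal/mol to 8.9 kcal/mol; that makes a shift of +2.1 kcal/mol. Looking at all 203 counted steps of this class, the shift of the barrier has +4.1 kcal/mol as its median and +1.7 kcal/mol to +6.3 kcal/mol as the span of eight in ten; this step is one of the counted; it lies within that span. Should a further step of the class come up, add 4.1 kcal/mol to its barrier in the gas phase to estimate the one in the conductor-like model of acetonitrile; that estimate has a margin of 2.4 kcal/mol, the farthest that the span runs from its median; such a margin leaves the continuum model's own error aside; at 2.4 kcal/mol the margin is over half of the median's 4.1 kcal/mol: the rule says which way the barrier shifts rather than how far. Taking this step as the case, 6.8 kcal/mol plus 4.1 kcal/mol is 10.9 kcal/mol, and the calculation in the conductor-like model of acetonitrile has 8.9 kcal/mol, and that leaves 2.0 kcal/mol, inside the margin; without the 4.1 kcal/mol of the rule the gap is 2.1 kcal/mol.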